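The forecaster thought of the drawing as a chain of five atoms with a hydrogen waiting at one end. That drawing is `C1CC[C:8](/[CH:9]=[N:7]/C2CC2)=[C:4]([CH3:5])C1>>C1CC/[C:8](=[CH:9]/[NH:7]C2CC2)[C:4](=[CH2:5])C1`. Read it the way any scheme gets read, starting on the left. C5 is a methyl carbon attached to C4, and C4 is a ring carbon joined by a double bond to its neighbour C8. The bigger ring of the reactant has six carbon atoms. C8 carries C9, and C9 is joined by a double bond to N7, which bears a cyclopropyl group. Counting along the chain from C5 gives C4, C8, C9 and N7. On the right of the arrow, the former H5 sits on N7 and C5 is a methylene end on C4. The cyclopropyl ring is drawn the same on both sides, and neither side carries a formal charge. H5-C5 breaks and H5-N7 forms in the same step. C5-C4 rises to a double bond and C8-C9 rises to a double bond, while C4-C8 drops to a single bond and C9-N7 drops to a single bond.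

As drawn, from left to right, this step is a [1,5] sigmatropic shift of hydrogen from a methyl group, cis to the imine carbon and facing the lone pair of nitrogen, to the nitrogen of a 1-azadiene, giving a dienamine.

Three questions come next: how high the climb is, how long the two bonds to hydrogen are at the top, and where on the path the top lies. The forecaster reasoned that the bond from a methyl carbon to its hydrogen is strong and that this should keep the barrier from being small. The forecaster thought that the cyclic array of atoms would give only limited help with that cost. It reasoned that the nitrogen end should ease the climb compared with an all-carbon chain because nitrogen is more electronegative than carbon. The forecaster expected the product to sit at about the energy of the reactant. The forecaster concluded that these points would lead to one definite figure for the barrier. The forecaster pictured the hydrogen about midway between C5 and N7 at the top. It expected H5-C5 to be stretched there and H5-N7 to be a little shorter because a nitrogen-hydrogen bond should be the shorter one at equilibrium. The forecaster concluded that the even balance between the two ends should put the transition state in the centre of the path.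

Now the calculation takes over. The level is PBE0-D3(BJ)/def2-TZVP//B3LYP-D3(BJ)/def2-SVP in the gas phase, the energies are given in electronic energy and a barrier is counted from the reactant at its lowest located minimum, unless something else is named. For the hydrogen to get from carbon to nitrogen, the calculation gives a 33.6 kcal/mol barrier above the reactant at its lowest located minimum, in electronic energy at PBE0-D3(BJ)/def2-TZVP//B3LYP-D3(BJ)/def2-SVP in the gas phase. The blind forecast of 32.0 kcal/mol for the barrier in electronic energy above the reactant at its lowest located minimum at PBE0-D3(BJ)/def2-TZVP//B3LYP-D3(BJ)/def2-SVP in the gas phase proved 1.6 kcal/mol too low, which counts as a hit.

The structure at the top is a genuine saddle point, with a single imaginary frequency of 1776i cm-1. Of the stretching of the two forming and breaking bonds in the imaginary mode, H5-N7 makes up 52%, and of the stretching of the two forming and breaking bonds in the imaginary mode, H5-C5 makes up 48%. Followed in both directions from that saddle point, the path runs in one stage.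

Next comes the hydrogen itself, the one atom whose bonds are made and broken here. The carbon end starts out with H5-C5 at 1.09 Å at the reactant end of the path, and the optimised structure then has H5-C5 at 1.41 Å at the transition state. The forecast of 1.40 Å for H5-C5 proved 0.01 Å too short, which counts as a hit. The nitrogen end finishes with H5-N7 at 1.02 Å at the product end of the path, and the saddle point has H5-N7 at 1.31 Å at the transition state. The forecast of 1.35 Å for H5-N7 proved 0.04 Å too long, which counts as a hit.

Distances give the positions of the atoms; the bonding in each link needs a second measure. Here by bond order is meant the Wiberg bond order in the IAO basis, by charge the IAO charge, at B3LYP-D3(BJ)/def2-SVP. Along the carbon frame the calculation has C5-C4 with a bond order of 1.34 at the transition state, C8-C9 with a bond order of 1.34 and C4-C8 with a bond order of 1.40. The link to nitrogen stands with C9-N7 with a bond order of 1.49. The two bonds to the moving hydrogen come out with H5-C5 with a bond order of 0.44 and H5-N7 with a bond order of 0.45. H5-C5 has made 54% of its change in bond order, and H5-N7 has made 50% of its change in bond order. The two forming and breaking bonds have made 52% of their change in bond order on average, with a synchronicity of 0.96 at the transition state. The blind forecast that the transition state would be central holds: the transition state is central.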